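Let us start at the board with `COC(=O)[C:9](C(=O)OC)=[N+:5]=[N-:4]`: C9 carries two ester groups and is bonded to N5, and N4 stands at the end of the chain, with a formal plus on N5 and a formal minus on N4. Beside it we draw `c1coc([C:7]#[CH:6])c1`: C7 carries the furan ring and C6 carries one hydrogen. The whole step reads `COC(=O)[C:9](C(=O)OC)=[N+:5]=[N-:4].c1coc([C:7]#[CH:6])c1>>COC(=O)[C:9]1(C(=O)OC)[N:5]=[N:4][C:7](c2ccco2)=[CH:6]1`.

We see that C9-C6 and N4-C7 are the two new bonds, so a ring closes. The product has a five-membered ring of C9, N5, N4, C7 and C6, and both formal charges are gone. C9-N5 drops to a single bond, and C6-C7 is drawn triple on the left and double on the right. The step drawn here, read from left to right, is a 1,3-dipolar cycloaddition of a diazo compound to an alkyne.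

The saddle point and the minima on both sides are optimised at B3LYP-D3(BJ)/def2-SVP, and at the saddle point the reacting atoms form a ring of five atoms. Every other level we use today is a single point on those geometries. How high does the saddle point stand? And how far does that number differ from level to level?

The setting, unless another is named: electronic energy, B3LYP-D3(BJ)/def2-SVP, the gas phase, with a barrier measured from the separated molecules.

We take the single points by name, one functional after the other and one basis set after the other. To begin, with B3LYP-D3(BJ)/def2-SVP as the reference, B3LYP/6-31G(d)//B3LYP-D3(BJ)/def2-SVP gives a barrier, counted from the separated molecules, that is 6.1 kcal/mol higher, in electronic energy in the gas phase. The other functional on the board comes with three basis sets, which we take in turn. At the first of them, with B3LYP-D3(BJ)/def2-SVP as the reference, M06-2X/6-31G(d)//B3LYP-D3(BJ)/def2-SVP gives a barrier, counted from the separated molecules, that is 2.5 kcal/mol higher, in electronic energy in the gas phase. At the second, with B3LYP-D3(BJ)/def2-SVP as the reference, M06-2X/6-311+G(d,p)//B3LYP-D3(BJ)/def2-SVP gives a barrier, counted from the separated molecules, that is 4.1 kcal/mol higher, in electronic energy in the gas phase. At the third, with B3LYP-D3(BJ)/def2-SVP as the reference, M06-2X/def2-TZVP//B3LYP-D3(BJ)/def2-SVP gives a barrier, counted from the separated molecules, that is 6.1 kcal/mol higher, in electronic energy in the gas phase.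

Now we write up the barriers themselves, in the same order. The geometry's own level has a barrier of 14.8 kcal/mol in electronic energy above the separated molecules at B3LYP-D3(BJ)/def2-SVP in the gas phase. Our opening single point gives a barrier of 20.9 kcal/mol in electronic energy above the separated molecules at B3LYP/6-31G(d)//B3LYP-D3(BJ)/def2-SVP in the gas phase. Then we write down a barrier of 17.3 kcal/mol in electronic energy above the separated molecules at M06-2X/6-31G(d)//B3LYP-D3(BJ)/def2-SVP in the gas phase. Next to it goes a barrier of 18.9 kcal/mol in electronic energy above the separated molecules at M06-2X/6-311+G(d,p)//B3LYP-D3(BJ)/def2-SVP in the gas phase. The row closes with a barrier of 20.9 kcal/mol in electronic energy above the separated molecules at M06-2X/def2-TZVP//B3LYP-D3(BJ)/def2-SVP in the gas phase.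

That leaves the two ends of the step. How do the ring and the starting molecules stand in energy? The geometry's own level has a reaction energy of -42.5 kcal/mol in electronic energy between the separate, relaxed molecules of the two sides at B3LYP-D3(BJ)/def2-SVP in the gas phase. Our opening single point gives a reaction energy of -38.6 kcal/mol in electronic energy between the separate, relaxed molecules of the two sides at B3LYP/6-31G(d)//B3LYP-D3(BJ)/def2-SVP in the gas phase. Then we write down a reaction energy of -47.4 kcal/mol in electronic energy between the separate, relaxed molecules of the two sides at M06-2X/6-31G(d)//B3LYP-D3(BJ)/def2-SVP in the gas phase. Next to it goes a reaction energy of -42.6 kcal/mol in electronic energy between the separate, relaxed molecules of the two sides at M06-2X/6-311+G(d,p)//B3LYP-D3(BJ)/def2-SVP in the gas phase. The row closes with a reaction energy of -39.7 kcal/mol in electronic energy between the separate, relaxed molecules of the two sides at M06-2X/def2-TZVP//B3LYP-D3(BJ)/def2-SVP in the gas phase.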